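On seeing `[H]/N=[CH:3]\[C:8](=C)C.[H]/N=[C:6](\C)[NH2:2]>>[H]/N=[C:6](\C)[C:8](=C)C.[H]/N=[CH:3]\[NH2:2]`, the forecaster pictured an exchange of substituents between two carbons. Partner A is `[H]/N=[CH:3]\[C:8](=C)C`, which bears C3 and C8, and partner B is `[H]/N=[C:6](\C)[NH2:2]`, which bears N2 and C6. As drawn, C8 bears a methylene end and a methyl group and is joined to C3 in partner A. In partner B, C6 bears a methyl group and is joined to the amino nitrogen N2. Both C3 and C6 keep a double bond to nitrogen on each side of the arrow. C6-C8 and N2-C3 form, and C8-C3 and C6-N2 break. In the products C8 stands on C6, and N2 stands on C3. At the transition state the reacting atoms form a ring of four atoms.

The forecaster reasoned that no pi bond would be consumed to pay for this reorganisation. It argued that the four atoms would have to pass through a square-like arrangement with two sigma bonds broken and two made at once. It judged that such an exchange would be forbidden by orbital symmetry and would demand energies where bond dissociation might compete. The forecaster thought that the nitrogen lone pair and the alkene conjugation would bring only mild relief. It concluded that the barrier should lie out of thermal reach. The forecaster reasoned that the same bond types would appear on both sides, and that the transition state should therefore be central. It expected C6-C8 and C8-C3 to be stretched to similar lengths.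

How high is the climb, and which partner pays for it? For the energies, unless something else is named, an energy here is an electronic energy at ωB97M-V/def2-TZVP on geometries from B3LYP-D3(BJ)/def2-SVP in the gas phase, and a barrier is counted from the complex of the two partners. The step as a whole carries a 5.9 kcal/mol reaction energy in electronic energy between the minima at the two ends of the path at ωB97M-V/def2-TZVP//B3LYP-D3(BJ)/def2-SVP in the gas phase. The cost at the saddle point can be split into the distortion of each partner and their interaction. In that split, the 90.7 kcal/mol of electronic energy to distort partner A, the 19.0 kcal/mol of electronic energy to distort partner B and the electronic interaction energy of -27.6 kcal/mol between them add up to the barrier of 82.1 kcal/mol in electronic energy above the separated molecules at B3LYP-D3(BJ)/def2-SVP in the gas phase. Between the two partners, the electronic distortion energy of partner B at B3LYP-D3(BJ)/def2-SVP in the gas phase, 19.0 kcal/mol, is smaller than that of partner A, 90.7 kcal/mol. The next figure is a barrier in electronic energy above the complex of the two partners at M06-2X/def2-TZVP//B3LYP-D3(BJ)/def2-SVP in the gas phase that comes to 94.5 kcal/mol. Finally the calculation gives a barrier in electronic energy above the complex of the two partners at ωB97M-V/def2-TZVP//B3LYP-D3(BJ)/def2-SVP in the gas phase that comes to 96.4 kcal/mol. The blind forecast of 70.0 kcal/mol for the barrier in electronic energy above the complex of the two partners at ωB97M-V/def2-TZVP//B3LYP-D3(BJ)/def2-SVP in the gas phase lies 26.4 kcal/mol under the calculated value.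

The discussion now passes to the geometry of the saddle point. The forming carbon-carbon bond has a C6-C8 distance of 1.50 Å at the product end of the path, set against a C6-C8 distance of 2.22 Å at the transition state. The forecast of 2.15 Å for C6-C8 is 0.07 Å shorter than the calculated value and counts as a hit. The breaking carbon-carbon bond has a C8-C3 distance of 1.48 Å at the reactant end of the path, set against a C8-C3 distance of 2.15 Å at the transition state. The forecast of 2.15 Å for C8-C3 is exactly the calculated value and counts as a hit. On the other side of the ring, the breaking carbon-nitrogen bond has a C6-N2 distance of 1.36 Å at the reactant end of the path, set against a C6-N2 distance of 1.51 Å at the transition state. The forming carbon-nitrogen bond has an N2-C3 distance of 1.52 Å, set against an N2-C3 distance of 1.37 Å at the product end of the path.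

Lengths leave open how far each bond has come in electronic terms. For that measure, bond orders are Wiberg bond orders in the IAO basis and charges are IAO charges, at B3LYP-D3(BJ)/def2-SVP. Of the two forming bonds, the bond order of N2-C3 at the transition state, 0.83, is larger than that of C6-C8, 0.28. Of the two breaking bonds, the bond order of C6-N2 at the transition state, 0.85, is larger than that of C8-C3, 0.32. The path has a single stage. C6-C8 has made 28% of its change in bond order at the transition state, and N2-C3 has made 69% of its change in bond order. C8-C3 has made 70% of its change in bond order, and C6-N2 has made 31% of its change in bond order. On average the four forming and breaking bonds stand at 50% of their change in bond order. The blind forecast that the transition state would be central holds: the transition state is central.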